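`COc1ccc([C:1]2([C:5](=[O:4])[N-:3][Br:2])CCC2)cc1`

Begin with what you can read off the drawing. The molecule holds a four-membered carbon ring. One carbon of that ring, C1, also carries an aryl group with a methoxy group in the para position, and it carries the carbonyl carbon C5. What sits on C5? The oxygen O4 and the nitrogen N3. And on N3? The bromine Br2, and N3 bears the formal negative charge. Here is the step as drawn: `COc1ccc([C:1]2([C:5](=[O:4])[N-:3][Br:2])CCC2)cc1>>COc1ccc([C:1]2([N:3]=[C:5]=[O:4])CCC2)cc1.[Br-:2]`. As drawn, from left to right, this step is a Hofmann rearrangement of an N-haloamide anion to an isocyanate and a halide ion.

Now compare the two sides. C1 trades one neighbour for another: C1-N3 forms and C1-C5 breaks. N3-Br2 breaks as well, and C5-N3 rises to a double bond. Where has the charge gone? On the right it stands on the free bromide ion. The aryl group and the ring stay on C1 on both sides.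

So what do you want to know? How high is the barrier, from where is it counted, and how does the number read at other levels of theory? Let us fix the terms: unless something else is named, an energy here is an electronic energy at ωB97M-V/def2-TZVP on geometries from B3LYP-D3(BJ)/ma-def2-SVP (with p functions on hydrogen) in a conductor-like polarizable continuum model of water and a barrier is counted from the reactant at its lowest located minimum; the geometries were optimised in that medium too. The calculation gives a barrier of 18.4 kcal/mol in electronic energy above the reactant at its lowest located minimum at ωB97M-V/def2-TZVP//B3LYP-D3(BJ)/ma-def2-SVP (with p functions on hydrogen) in a conductor-like polarizable continuum model of water.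

From where is that counted? You have a single anion on the left, so the count starts from one species. Is there a second starting point to name? The calculation also has a barrier of 18.4 kcal/mol in electronic energy above the minimum at the reactant end of the path at ωB97M-V/def2-TZVP//B3LYP-D3(BJ)/ma-def2-SVP (with p functions on hydrogen) in a conductor-like polarizable continuum model of water.

What happens when you hold the structures and change the level? Level after level on the same structures (the saddle point and the minima on both sides, from B3LYP-D3(BJ)/ma-def2-SVP (with p functions on hydrogen)), the barrier in electronic energy above the reactant at its lowest located minimum in a conductor-like polarizable continuum model of water reads 12.3 kcal/mol at B3LYP-D3(BJ)/ma-def2-SVP (with p functions on hydrogen), 11.1 kcal/mol at B3LYP-D3(BJ)/def2-TZVP, 15.2 kcal/mol at PBE0-D3(BJ)/def2-TZVP and 18.4 kcal/mol at ωB97M-V/def2-TZVP.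

Where does the step lead? The path ends at the isocyanate and the bromide ion. The step has a reaction energy that comes to -44.4 kcal/mol in electronic energy between the minima at the two ends of the path at B3LYP-D3(BJ)/ma-def2-SVP (with p functions on hydrogen) in a conductor-like polarizable continuum model of water. It also shows a reaction energy that comes to -41.7 kcal/mol in electronic energy between the minima at the two ends of the path at ωB97M-V/def2-TZVP//B3LYP-D3(BJ)/ma-def2-SVP (with p functions on hydrogen) in a conductor-like polarizable continuum model of water.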